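What can be read off the drawings? One reactant, `CC(C)[C:9]#[N+:6][O-:5]`, carries an isopropyl group on C9, and C9 is bonded to N6, which is bonded to O5. The alkene is `[CH2:2]=[C:3](C)F` in the fluoro member and `[CH2:2]=[C:3](C)C` in the methyl member. In both, C3 bears one methyl group and C2 is an unsubstituted methylene end. The one change is the second group on C3: a fluorine or a further methyl group. C9-C3 forms and O5-C2 forms, while C3-C2 drops to a single bond and C9-N6 drops to a double bond. The varied group therefore sits directly on an atom that gains a bond, right beside the isopropyl-bearing C9.

From the drawings alone, what should this change do? The forecaster reasoned that the size of the group on C3 should decide the matter, because C9-C3 forms at the substituted end. Two methyl groups would press on the isopropyl-bearing C9, while one methyl and a small fluorine would press on it less. The forecaster judged the electronic effects roughly even, with a slight edge to the fluoro member from the ease of bending C3 out of plane. The forecaster concluded that the fluoro member would have the lower barrier, and it guessed a figure for the gap.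

Unless something else is named, an energy here is an electronic energy at ωB97M-V/def2-TZVP on geometries from B3LYP-D3(BJ)/def2-SVP in the gas phase, and a barrier is counted from the separated molecules. The blind forecast that the fluoro member would have the lower barrier does not hold: the barrier in electronic energy above the separated molecules at ωB97M-V/def2-TZVP//B3LYP-D3(BJ)/def2-SVP in the gas phase for the fluoro member, 19.1 kcal/mol, is higher than that for the methyl member, 17.6 kcal/mol. On the size of the gap, the blind forecast of 1.5 kcal/mol for the gap by which the fluoro member would lie below the other, both barriers taken in electronic energy above the separated molecules at ωB97M-V/def2-TZVP//B3LYP-D3(BJ)/def2-SVP in the gas phase, came out 3.0 kcal/mol too large.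

What, then, is the gap itself? The barrier in electronic energy above the separated molecules at ωB97M-V/def2-TZVP//B3LYP-D3(BJ)/def2-SVP in the gas phase of the methyl member lies 1.5 kcal/mol below that of the fluoro member.

Can the transition states be told apart? The group sits on C3, and the bond to ask about next is C9-C3. C9-C3 at the transition state of the fluoro member, 2.16 Å, is shorter than that bond at the transition state of the methyl member, 2.21 Å.

How long is O5-C2, out at the methylene end, and how far has each bond come? The bond orders are of Wiberg's kind, in the IAO basis, at B3LYP-D3(BJ)/def2-SVP. The two members are about the same in the O5-C2 distance, the share of its change in bond order that C9-C3 has made and the share of its change in bond order that O5-C2 has made, all at the transition state.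

Where on the path do the two saddle points stand? The transition state is early in both members.

And where does the step end? The reaction energy in electronic energy between the separate, relaxed molecules of the two sides at ωB97M-V/def2-TZVP//B3LYP-D3(BJ)/def2-SVP in the gas phase for the fluoro member, -45.4 kcal/mol, and that for the methyl member, -45.7 kcal/mol, are about the same.

One last check remains: what does the method used for the geometries give for the two barriers? The barrier in electronic energy above the separated molecules at B3LYP-D3(BJ)/def2-SVP in the gas phase for the methyl member, 12.8 kcal/mol, is lower than that for the fluoro member, 14.2 kcal/mol.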